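Which groups sit on the reacting atoms? You can read that off the drawing: `O=[C:3]=[CH:5]Cl.CCO[CH:1]=[CH2:7]>>CCO[C@@H:1]1[C@@H:5](Cl)[C:3](=O)[CH2:7]1`. As drawn, from left to right, this step is a [2+2] cycloaddition of a ketene with an alkene to a cyclobutanone. Start with the ketene. C3 carries the oxygen and is doubly bonded to C5, and C5 bears one chlorine and one hydrogen. Now the alkene. C1 bears the ethoxy group, attached through its oxygen, and one hydrogen, and C7 is a methylene end. Which bonds change? C5-C1 forms, and C3-C7 forms. C5-C3 drops to a single bond. C7-C1 drops to a single bond. And what is new in the product? You get a four-membered carbon ring, in which C3 is a ketone carbon, C5 keeps its chlorine and C1 keeps its ethoxy group. One level throughout, B3LYP-D3(BJ)/def2-SVP, gas phase, geometries and harmonic frequencies included; in this class two molecules meet at the saddle point; each barrier is taken from the separated molecules. Zero-point energy is what a molecule's vibrations keep at absolute zero; a barrier takes in its change from starting point to saddle point. For this step the calculation gives 5.3 kcal/mol in electronic energy and 6.8 kcal/mol with zero-point energy: its correction is +1.5 kcal/mol. 80 steps of the class are counted: their median correction is +1.4 kcal/mol, and four of five run from +0.9 kcal/mol to +1.9 kcal/mol; this step's correction lies inside that range. The electronic barrier of a further step, raised by 1.4 kcal/mol, estimates the barrier with zero-point energy; the margin, 0.5 kcal/mol, was enough for at least four in five counted steps. The rule's answer for this step is 6.7 kcal/mol, the calculated barrier 6.8 kcal/mol; they part by 0.1 kcal/mol: inside the margin.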